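The bonds to be made and broken can be read from `C[N+:1](C)(C)[N-:2][C:6](=O)[CH:5]1CC1>>C[N:1](C)C.O=[C:6]=[N:2][CH:5]1CC1`: C5-N2 forms, while C5-C6 and N2-N1 break. The step drawn here, read from left to right, is a Curtius-type rearrangement of an N-acyl aminimide, the carbon group passing from the acyl carbon to nitrogen as the tertiary amine leaves.

What exactly is drawn deserves a check. N1 carries three methyl groups and a positive formal charge, and N2 carries a negative one. C6 is the carbonyl carbon, joined to N2 and to C5. C5 belongs to a three-membered ring of carbons, and that ring stands intact on the right of the arrow. On the right, too, C6-N2 rises to a double bond.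

A sceptic asks next what stands behind any barrier for this step. The saddle point and the minima on both sides were optimised at B3LYP-D3(BJ)/def2-SVP, and every other level named below is a single point on those geometries. Two questions are open. How far does the barrier differ from one level to another? And how high is it at each of them?

To begin with, energies are given in electronic energy at B3LYP-D3(BJ)/def2-SVP in the gas phase, unless something else is named, and a barrier is counted from the reactant at its lowest located minimum. Is the dispersion term worth counting? The calculation separates it: at B3LYP-D3(BJ)/def2-SVP, in electronic energy, the D3(BJ) dispersion term raises the barrier, counted from the reactant at its lowest located minimum, by 1.4 kcal/mol. What of the basis set? On the same geometries, going from B3LYP-D3(BJ)/def2-SVP to B3LYP-D3(BJ)/def2-TZVP//B3LYP-D3(BJ)/def2-SVP, in electronic energy in the gas phase, lowers the barrier, counted from the reactant at its lowest located minimum, by 2.8 kcal/mol. A second functional comes with a basis set of its own, and in the calculation going from B3LYP-D3(BJ)/def2-SVP to M06-2X/6-311+G(d,p)//B3LYP-D3(BJ)/def2-SVP, in electronic energy in the gas phase, raises the barrier, counted from the reactant at its lowest located minimum, by 4.5 kcal/mol. A third functional stays on the basis set of the geometries, and there going from B3LYP-D3(BJ)/def2-SVP to PBE0-D3(BJ)/def2-SVP//B3LYP-D3(BJ)/def2-SVP, in electronic energy in the gas phase, raises the barrier, counted from the reactant at its lowest located minimum, by 4.1 kcal/mol.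

Those are shifts, and a sceptic also wants the barriers themselves. Computed level by level, with the saddle point and the minima on both sides kept as optimised at B3LYP-D3(BJ)/def2-SVP, the barrier in electronic energy above the reactant at its lowest located minimum in the gas phase comes to 37.0 kcal/mol at B3LYP-D3(BJ)/def2-SVP, 35.6 kcal/mol at B3LYP/def2-SVP, 34.2 kcal/mol at B3LYP-D3(BJ)/def2-TZVP, 41.5 kcal/mol at M06-2X/6-311+G(d,p) and 41.1 kcal/mol at PBE0-D3(BJ)/def2-SVP.

One question remains: where do the separated products lie relative to the reactant? The calculation finds a reaction energy of -14.7 kcal/mol in electronic energy between the separate, relaxed molecules of the two sides at B3LYP-D3(BJ)/def2-SVP in the gas phase. Next come a reaction energy of -22.2 kcal/mol in electronic energy between the separate, relaxed molecules of the two sides at B3LYP/def2-SVP//B3LYP-D3(BJ)/def2-SVP in the gas phase and a reaction energy of -16.6 kcal/mol in electronic energy between the separate, relaxed molecules of the two sides at B3LYP-D3(BJ)/def2-TZVP//B3LYP-D3(BJ)/def2-SVP in the gas phase. The remaining two levels give a reaction energy of -10.7 kcal/mol in electronic energy between the separate, relaxed molecules of the two sides at M06-2X/6-311+G(d,p)//B3LYP-D3(BJ)/def2-SVP in the gas phase and a reaction energy of -12.1 kcal/mol in electronic energy between the separate, relaxed molecules of the two sides at PBE0-D3(BJ)/def2-SVP//B3LYP-D3(BJ)/def2-SVP in the gas phase.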